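Before trusting any number, look at what is drawn. At the reactant end of the path stands `C[Si](C)(C)O[C:5]([S:2][CH2:4][CH:6]=[CH2:7])=[CH2:8]`, with every bond still as written. Sulfur S2 carries two carbon groups. On one side it is bonded to C5, which also bears the silyloxy oxygen and is doubly bonded to the terminal methylene C8. On the other side it is bonded to the methylene C4, which continues through C6 to the terminal methylene C7. The product is `C[Si](C)(C)O[C:5](=[S:2])[CH2:8][CH2:7][CH:6]=[CH2:4]`.

Comparing the two drawings gives the list of changes. C8-C7 forms. S2-C4 breaks. C5-S2 rises to a double bond, and so does C4-C6. C8-C5 drops to a single bond, and C6-C7 drops to a single bond. The trimethylsilyl group and its oxygen stay where they are. The atoms S2, C4, C6, C7, C8 and C5 are the ones involved, and at the transition state the reacting atoms form a ring of six atoms, in the chair shape.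

The drawings leave several things open. How high does the energy go? Where on the way does the top lie? Is there a resting place between the two ends? How do the closing and the opening bond stand relative to each other along the way?

Two conventions have to be fixed so that the numbers mean something. For the energies, unless something else is named, an energy here is an electronic energy at B3LYP-D3(BJ)/def2-SVP in the gas phase, and a barrier is counted from the minimum at the reactant end of the path. For the electronic measures, the charges are IAO charges and the bond orders are of Wiberg's kind, in the IAO basis.

What must be known partway up the climb is the distance between the two terminal methylene carbons and the state of the link from sulfur to its allyl carbon. In the calculation, at 23% of the stretch of the path in which the bonds change the electronic energy at B3LYP-D3(BJ)/def2-SVP in the gas phase is 11.0 kcal/mol above the minimum at the reactant end of the path, with C8-C7 at 2.50 Å (bond order 0.13), S2-C4 at 2.08 Å (0.76).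

The next thing to know is whether the path pauses anywhere. By the computed profile, the path runs in one stage. Then the top has to be located: the transition state comes at 45% of the stretch of the path in which the bonds change, and judged by how far the bond changes have come, the transition state is central.

Where does each of these links reach its midpoint on the path? For the new bond, C8-C7 reaches half of its change at 53% of the stretch of the path in which the bonds change. For the old one, S2-C4 reaches half of its change at 46% of that stretch.

Now the height itself. The path's own level yields a barrier of 15.3 kcal/mol in electronic energy above the minimum at the reactant end of the path at B3LYP-D3(BJ)/def2-SVP in the gas phase. A sceptic asks for a second opinion on the same geometries, and that comes out as a barrier of 22.3 kcal/mol in electronic energy above the minimum at the reactant end of the path at ωB97M-V/def2-TZVP//B3LYP-D3(BJ)/def2-SVP in the gas phase.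

What remains is the far end, where the question is where the carbon pair and the sulfur-carbon pair stand and what the energy is. There, at 100% of the stretch of the path in which the bonds change the electronic energy at B3LYP-D3(BJ)/def2-SVP in the gas phase is 9.0 kcal/mol below the minimum at the reactant end of the path, with C8-C7 at 1.58 Å (bond order 0.94), S2-C4 at 2.81 Å (0.05).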